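A: Look at the reactant as drawn, `C[NH:8][NH:6][CH2:4][CH2:2]O`. N8 carries a methyl group and H8, N6 carries a hydrogen of its own, and the chain goes from N6 to C4 to C2, with the hydroxyl group on C2.

B: And the products are `C/[N:8]=[NH+:6]\[CH2-:4]` and `O[CH3:2]`. Which bonds have to change?

A: N8-H8 breaks, C2-C4 breaks, and C2-H8 forms. The hydroxymethyl unit takes H8 with it. The other fragment is drawn with a formal positive charge on N6, a formal negative charge on C4 and a double bond between the two nitrogens.

B: Count the ring for me.

A: H8, N8, N6, C4 and C2, so the reacting atoms form a ring of five. The hydroxyl oxygen and the methyl carbon are not members of it.

B: What would one say from the structures alone?

A: A forecaster reasoned that a ring of five is tighter than the ring of six it thought usual for such hydrogen-transfer fragmentations. It argued that the charge-separated product would have to be made with no surroundings to stabilise it, and that the hydroxyl group would help little from outside the ring. The forecaster judged that the methyl group on N8 and the hydrogen on N6 would give only limited support to the developing charges. A strong carbon-carbon bond should therefore cost a great deal to break in this arrangement.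

B: And the geometry?

A: The forecaster expected the carbon-carbon bond to be considerably stretched, since it thought the negative charge developing at C4 would be poorly accommodated until the lone pair on N6 could engage. H8 was expected to sit closer to nitrogen than to carbon. By loss of bond order the carbon-carbon cleavage should be the more advanced of the two breaking bonds.

B: What are the distances at the saddle point?

A: The calculation gives 1.47 Å for C2-H8 and 2.55 Å for C2-C4 and 1.24 Å for N8-H8 at the transition state.

B: How do the two guessed lengths compare with that?

A: For the carbon-carbon separation, the forecast of 2.20 Å for C2-C4 came out 0.35 Å too short. For the bond from nitrogen to hydrogen, the forecast of 1.30 Å for N8-H8 came out 0.06 Å too long, which counts as a hit.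

B: Distances are one thing. What do the bond orders say, and how are they defined?

A: On the definitions: charges are IAO charges and bond orders are Wiberg bond orders in the IAO basis, at B3LYP-D3(BJ)/def2-SVP on the data set's geometries. On how far each breaking bond has come: C2-C4 has made 66% of its change in bond order at the transition state, and N8-H8 has made 43% of its change in bond order.

B: So the verdict on which of the two is further along?

A: The blind forecast that C2-C4 would be further along than N8-H8 at the transition state holds: at the transition state, N8-H8 is less advanced than C2-C4.

B: And the forming bond, and the saddle point as a whole?

A: C2-H8 has made 44% of its change in bond order at the transition state. Over all three, on average the three forming and breaking bonds stand at 51% of their change in bond order, and the transition state is central.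

B: Does the skeleton of the nitrogen fragment already show anything?

A: The calculation finds a bond order of 1.39 for C4-N6 at the transition state and a bond order of 1.10 for N6-N8.

B: Where does the charge sit on the two carbons that part?

A: The calculation puts -0.20 e on C4 and -0.24 e on C2.

B: Now the energies. State the convention.

A: Here barriers are counted from the reactant as the data set optimised it on its own; unless something else is named they are given in electronic energy, in the gas phase, at B3LYP-D3/TZVP. The energies are the RGD1 data set's own, at B3LYP-D3/TZVP; the set assigned the saddle point to this reaction with a trained classifier and reports no path followed from it at a DFT level; bond orders and charges are ours, at B3LYP-D3(BJ)/def2-SVP on the data set's geometries.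

B: How high is the climb?

A: The calculation gives a 72.8 kcal/mol barrier in electronic energy at B3LYP-D3/TZVP in the gas phase (above the reactant as the data set optimised it on its own).

B: And the guess?

A: On that, the blind forecast of 52.0 kcal/mol for the barrier in electronic energy at B3LYP-D3/TZVP in the gas phase (above the reactant as the data set optimised it on its own) came out 20.8 kcal/mol too low.

B: How do the two sides compare?

A: The calculation gives a reaction energy of 30.1 kcal/mol in electronic energy at B3LYP-D3/TZVP in the gas phase (between the molecules of the two sides, each as the data set optimised it on its own).

B: And the way back?

A: For the back reaction the calculation gives a reverse barrier of 42.7 kcal/mol in electronic energy at B3LYP-D3/TZVP in the gas phase (above the separate products, each as the data set optimised it on its own).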